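The reaction as drawn, `N#C[C:2]1=[CH:7][CH:9]=[CH:4]C1.C[CH:3]=[O:1]>>C[C@H:3]1[C@@:2]2(C#N)C[C@H:4]([CH:9]=[CH:7]2)[O:1]1`, has a cyano group on C2 and a methyl group on C3, and both carbons are reacting atoms. As drawn, from left to right, this step is a hetero-Diels-Alder reaction of a diene with a heterodienophile. The diene `N#C[C:2]1=[CH:7][CH:9]=[CH:4]C1` is a five-membered carbon ring with double bonds C2-C7 and C9-C4, a single bond C7-C9 between them, and a methylene carbon linking C4 and C2. C4, C7 and C9 each carry one hydrogen. The heterodienophile `C[CH:3]=[O:1]` is an aldehyde in which C3 is doubly bonded to O1 and carries one hydrogen. Two bonds form, C2-C3 and C4-O1. C3-O1 drops to a single bond, C2-C7 drops to a single bond, C9-C4 drops to a single bond, and C7-C9 rises to a double bond. At the saddle point the reacting atoms form a ring of six atoms, exo with the methyl group as reference. The product `C[C@@H:3]1[O:1][C@H:4]2[CH:9]=[CH:7][C@:2]1(C#N)C2` holds a new ring through C2, C3, O1, C4, C9 and C7, bridged by the methylene carbon between C2 and C4; C2 now bears C3 beside the cyano group, C3 bears O1 and C2 beside its methyl group and hydrogen, and C4 bears O1 beside its hydrogen. One level throughout, B3LYP-D3(BJ)/def2-SVP, geometries and harmonic frequencies included; 298.15 K, ideal gases at 1 atm each; in this class two molecules meet at the saddle point; each barrier is taken from the separated molecules. A free energy of activation holds more than the electronic barrier: the changes in zero-point energy and thermal enthalpy, and the entropy change times minus the temperature. +15.5 kcal/mol: that is the correction of this step, whose barrier is 20.3 kcal/mol in electronic energy and 35.8 kcal/mol in free energy. Two molecules become one unit at the saddle point, so free motion turns into vibration: the entropy term alone comes to +14.1 kcal/mol. Over 630 counted steps of the class: a median correction of +15.1 kcal/mol, +14.2 kcal/mol to +15.9 kcal/mol for four in five; this step's correction lies inside that range. An estimate for a further step of the class: its electronic barrier and 15.1 kcal/mol on top, give or take 0.9 kcal/mol; at least four counted steps in five bear that out. This step's own sum, 35.4 kcal/mol, misses the computed 35.8 kcal/mol by 0.4 kcal/mol: inside the margin.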